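`C/[CH:6]=[CH:9]/[CH:2]=[CH2:4].O=C1C=C(Cl)C(=O)[CH:8]=[CH:3]1`

What does replacing the methyl group on C6 of the diene by a bromine atom do to the barrier and the transition state of this ring-forming addition to `O=C1C=CC(=O)C(Cl)=C1`?

The single change is the group on C6: the methyl member starts from `C=C/C=C/C`, the bromo member from `C=C/C=C/Br`, and both take the same partner `O=C1C=CC(=O)C(Cl)=C1`. The reacting atoms carry the same labels in both members: `C/[CH:6]=[CH:9]/[CH:2]=[CH2:4].O=C1C=C(Cl)C(=O)[CH:8]=[CH:3]1>>C[C@@H:6]1[CH:9]=[CH:2][CH2:4][C@@H:3]2C(=O)C=C(Cl)C(=O)[C@H:8]12`. C6 is one end of the diene and C4 is the other. The changed group sits directly on an atom that gains a bond. C6-C8 forms and C4-C3 forms, and a new six-membered ring closes. C2-C9 rises to a double bond, while C4-C2, C9-C6 and C3-C8 drop to single bonds. The chlorine stays on a ring carbon outside the reacting atoms. The transition state is endo in both members.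

The open questions are these. How high is the barrier with each group? How long is C6-C8, the new bond at the atom carrying the group, at each transition state? What happens at C4-C3, at the other end of the diene?

For the energies, barriers are counted from the separated molecules; unless something else is named they are given in electronic energy, in the gas phase, at ωB97M-V/def2-TZVP//B3LYP-D3(BJ)/def2-SVP. In the calculation, from the methyl member to the bromo member the barrier in electronic energy above the separated molecules at ωB97M-V/def2-TZVP//B3LYP-D3(BJ)/def2-SVP in the gas phase goes up by 2.8 kcal/mol, from 10.7 kcal/mol to 13.5 kcal/mol. Set beside this, the barrier in electronic energy above the separated molecules at B3LYP-D3(BJ)/def2-SVP in the gas phase for the bromo member, 6.2 kcal/mol, is higher than that for the methyl member, 3.1 kcal/mol.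

The bond to ask about next is C6-C8. In the optimised structures, C6-C8 at the transition state of the bromo member, 2.39 Å, is shorter than that bond at the transition state of the methyl member, 2.51 Å. Then comes the other end of the diene, where C4-C3 at the transition state of the bromo member, 2.07 Å, is longer than that bond at the transition state of the methyl member, 2.00 Å.

How far has each new bond come within its own member? Here bond orders are Wiberg bond orders in the IAO basis, at B3LYP-D3(BJ)/def2-SVP. The computed structures give this answer: at the transition state of the methyl member, C4-C3 is further along than C6-C8, and C4-C3 is further along than C6-C8 at the transition state of the bromo member. Across the pair, the two members are about the same in the share of its change in bond order that C4-C3 has made and the share of its change in bond order that C6-C8 has made, all at the transition state. On the position along the path, the transition state is early in both members.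

The step ends at `C[C@@H]1C=CC[C@@H]2C(=O)C=C(Cl)C(=O)[C@H]12` and at `O=C1C(Cl)=CC(=O)[C@H]2CC=C[C@@H](Br)[C@@H]12`, and for these products the reaction energy in electronic energy between the separate, relaxed molecules of the two sides at ωB97M-V/def2-TZVP//B3LYP-D3(BJ)/def2-SVP in the gas phase for the methyl member, -42.3 kcal/mol, is higher than that for the bromo member, -44.4 kcal/mol.

Which distance at the transition state goes along with the barrier in this pair?

In this pair the lower barrier in electronic energy above the separated molecules at ωB97M-V/def2-TZVP//B3LYP-D3(BJ)/def2-SVP in the gas phase goes with the longer C6-C8 distance at the transition state.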